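I begin with what is drawn. The diene is `[CH2:1]=[CH:3][C:6](=[CH2:2])C`, with a methyl group on C6, the inner carbon bonded to the end carbon C2. Its partner is an aldehyde, `CC(=O)OCC=O` in one member and `O=CC(F)F` in the other. I write out one full reaction: `C[C:6]([CH:3]=[CH2:1])=[CH2:2].CC(=O)OC[CH:5]=[O:7]>>CC(=O)OC[C@H:5]1[CH2:1][CH:3]=[C:6](C)[CH2:2][O:7]1`.

I read the changes off that drawing. C1-C5 forms and C2-O7 forms, closing a ring of six atoms. C1-C3, C2-C6 and C5-O7 drop to single bonds. C3-C6 rises to a double bond.

Now the one change. It sits on C5, an atom that gains a bond. In the acetoxymethyl member, C5 carries a methylene that bears the ester oxygen. In the difluoromethyl member, C5 carries a carbon with two fluorine atoms.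

What would one expect from that? The forecaster reasoned that the diene would act as the electron-rich partner. It reasoned that the barrier would fall as the carbonyl grew more electron-poor. The forecaster judged that the ester would pull moderately on the carbonyl through one carbon and one oxygen. The forecaster argued that two fluorines on the neighbouring carbon would withdraw strongly by induction. The forecaster expected the difluoromethyl member to have the lower barrier, and it guessed a size for the gap.

Unless something else is named, barriers are counted from the separated molecules and given in electronic energy, in the gas phase, at ωB97M-V/def2-TZVP//B3LYP-D3(BJ)/def2-SVP. Now the direction of the effect: the blind forecast that the difluoromethyl member would have the lower barrier holds: the barrier in electronic energy above the separated molecules at ωB97M-V/def2-TZVP//B3LYP-D3(BJ)/def2-SVP in the gas phase for the difluoromethyl member, 21.3 kcal/mol, is lower than that for the acetoxymethyl member, 26.8 kcal/mol. The blind forecast of 3.0 kcal/mol for the gap by which the difluoromethyl member would lie below the other, both barriers taken in electronic energy above the separated molecules at ωB97M-V/def2-TZVP//B3LYP-D3(BJ)/def2-SVP in the gas phase, came out 2.5 kcal/mol too small. In the calculation, the barrier in electronic energy above the separated molecules at ωB97M-V/def2-TZVP//B3LYP-D3(BJ)/def2-SVP in the gas phase of the acetoxymethyl member lies 5.5 kcal/mol above that of the difluoromethyl member.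

I turn to the transition states. The acetoxymethyl member has an exo transition state, its reacting atoms forming a ring of six. The difluoromethyl member has an exo transition state, its reacting atoms also forming a ring of six.

I need a yardstick for the bonds. Bond orders are Wiberg bond orders in the IAO basis, at B3LYP-D3(BJ)/def2-SVP. I ask about C1-C5 at the changed atom, then about C2-O7. How far has each come? The two members are about the same in the mean share of their change in bond order that the two forming bonds have made, the share of its change in bond order that C1-C5 has made, the share of its change in bond order that C2-O7 has made and the synchronicity, all at the transition state.

Where does each step end? The reaction energy in electronic energy between the separate, relaxed molecules of the two sides at ωB97M-V/def2-TZVP//B3LYP-D3(BJ)/def2-SVP in the gas phase for the acetoxymethyl member, -28.6 kcal/mol, is higher than that for the difluoromethyl member, -34.4 kcal/mol.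

Back to the barriers: the barrier in electronic energy above the separated molecules at B3LYP-D3(BJ)/def2-SVP in the gas phase for the acetoxymethyl member, 19.3 kcal/mol, is higher than that for the difluoromethyl member, 14.2 kcal/mol.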